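A: How high is the barrier when the difluorophenyl ring turns on this core?

B: Read the molecule first. `[cH:3]1[c:8]([c:6]([F:7])cc(F)c1)-[c:9]1[c:2]2c(N(C(N[CH2:1]2)=O)c2c(cccc2Cl)Cl)cc([cH:4]1)C1CCN(C(C)C)CC1`

A: I see a benzene ring fused to a cyclic urea, and one urea nitrogen carries a dichlorophenyl ring. The urea ring reaches C2 through a methylene, which holds H1. The benzene ring also bears a piperidine with an isopropyl group on its nitrogen, and C9 holds the difluorophenyl ring through C8. Where do your numbers come from?

B: Energies and structures rest on OrbMol v2, which is a neural network potential.

A: What moves?

B: The bond C8-C9 carries the whole motion. The step is a rotation around the bond between two aromatic rings, through the flat form.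

A: Which atoms sit around that bond?

B: Of the four atoms beside the axis, C2 belongs to a fused ring, C4 bears a hydrogen, C6 bears a fluorine and C3 bears a hydrogen.

A: Which of them meet during the passage?

B: In the flat form C6 lines up with C4, and C3 with C2. A second flat form, C6 beside C2, was left out.

A: The drawing leaves the rest open. How far do the rings twist?

B: Before the turn the twist about C8-C9 is about 60°, at the saddle point 8°, after the turn about 70°. The dihedral angle C6-C8-C9-C2 measures 170° in the transition structure.

A: Which contacts tighten at the top?

B: At the transition state, where C6 meets C4, F7···H4 is down to 1.93 Å. Where C3 passes C2, H3···H1 closes to 1.76 Å in the transition structure.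

A: Does the framework give way at the axis?

B: C8-C9 moves from 1.49 Å through 1.51 Å at the saddle point to 1.49 Å. At the saddle point the angle C3-C8-C9 comes to 124°; it is 122° before the turn and 122° after the turn.

A: What was the network trained on?

B: The potential was trained to match ωB97M-V in def2-TZVPD.

A: Then what is the height?

B: Energies are gas-phase electronic energy, counted from the starting minimum. The turn costs a 14.1 kcal/mol barrier. The path started from one starting conformer. The end lies at 0.4 kcal/mol against the start, which counts as level.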